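Start with the bonds, and take nothing on trust. In `C[O:8][CH2:7][O:1][CH3:2]` the bond C2-O8 forms, while C2-O1 breaks and C7-O8 breaks. C7-O1 rises to a double bond. Read off the drawn structures, the methyl carbon C2 passes from O1 to O8, and the methylene carbon C7 keeps O1 alone. The products are `[CH2:7]=[O:1]` and `C[O:8][CH3:2]`. At the saddle point the reacting atoms C2, O1, C7 and O8 form a ring of four atoms.

What has to be known about such a step? How high is the barrier, and what does the reaction itself cost? Any answer needs its convention stated beforehand: unless something else is named, an energy here is an electronic energy at B3LYP-D3(BJ)/def2-SVP in the gas phase, and a barrier is counted from the minimum at the reactant end of the path.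

The saddle point and the minima on both sides were optimised at B3LYP-D3(BJ)/def2-SVP. On these structures the calculation finds a 76.3 kcal/mol barrier in electronic energy above the minimum at the reactant end of the path at B3LYP-D3(BJ)/def2-SVP in the gas phase. From end to end of the path it has a reaction energy of 11.1 kcal/mol in electronic energy between the minima at the two ends of the path at B3LYP-D3(BJ)/def2-SVP in the gas phase.

A sceptic then asks how firmly these two numbers are tied to the level that produced them. What do other levels say for the same structures? Each of them is a single point on the optimised geometries.

Take the nearest name to begin with. The step then shows a 77.3 kcal/mol barrier in electronic energy above the minimum at the reactant end of the path at B3LYP/def2-SVP//B3LYP-D3(BJ)/def2-SVP in the gas phase. Its companion is a reaction energy of 10.9 kcal/mol in electronic energy between the minima at the two ends of the path at B3LYP/def2-SVP//B3LYP-D3(BJ)/def2-SVP in the gas phase.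

What does the next name in the row give? Here the step has an 82.7 kcal/mol barrier in electronic energy above the minimum at the reactant end of the path at M06-2X/def2-TZVP//B3LYP-D3(BJ)/def2-SVP in the gas phase. As for the difference, set against B3LYP-D3(BJ)/def2-SVP, M06-2X/def2-TZVP//B3LYP-D3(BJ)/def2-SVP raises the barrier, counted from the minimum at the reactant end of the path, by 6.4 kcal/mol, both in electronic energy in the gas phase. The products' end comes with a reaction energy of 13.8 kcal/mol in electronic energy between the minima at the two ends of the path at M06-2X/def2-TZVP//B3LYP-D3(BJ)/def2-SVP in the gas phase.

One level remains to be asked. For it the computed result is a 77.7 kcal/mol barrier in electronic energy above the minimum at the reactant end of the path at ωB97M-V/def2-TZVP//B3LYP-D3(BJ)/def2-SVP in the gas phase. Between the ends of the path stands a reaction energy of 11.8 kcal/mol in electronic energy between the minima at the two ends of the path at ωB97M-V/def2-TZVP//B3LYP-D3(BJ)/def2-SVP in the gas phase. And how large is the difference this time? Set against B3LYP-D3(BJ)/def2-SVP, ωB97M-V/def2-TZVP//B3LYP-D3(BJ)/def2-SVP raises the barrier, counted from the minimum at the reactant end of the path, by 1.4 kcal/mol, both in electronic energy in the gas phase.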